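At the reactant end of the path stands `[H]/N=[CH:7]/[NH:5]O`, with every bond as drawn. C7 carries H7 and is joined by a single bond to N5. N5 carries H5 and a hydroxyl group. On the other side of C7 sits the imine nitrogen with its own hydrogen, which takes no part.

The products are `[H][H]` and `N=[C:7]=[N:5]O`. To get there, C7-H7 breaks and N5-H5 breaks, while H5-H7 forms as the new bond of the hydrogen molecule. N5-C7 rises to a double bond. The reacting atoms H5, N5, C7 and H7 form a ring of four atoms at the transition state.

Three things are open. Where do the atoms stand near the start of the stretch in which the bonds change, and what is the energy there? Where on that stretch does the transition state lie, and how high is it? Do the bond changes come in one stage or in several?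

Two conventions are needed for what comes next. On the energies, barriers are counted from the minimum at the reactant end of the path; unless something else is named they are given in electronic energy, in the gas phase, at B3LYP-D3(BJ)/def2-SVP. On the bonds, bond orders are Wiberg bond orders in the IAO basis and charges are IAO charges.

Look now at the two hydrogens and at the bonds that hold them to N5 and C7. The computed path shows that at 9% of the stretch of the path in which the bonds change the electronic energy at B3LYP-D3(BJ)/def2-SVP in the gas phase is 50.5 kcal/mol above the minimum at the reactant end of the path, with H5-H7 at 1.48 Å (bond order 0.03), C7-H7 at 1.18 Å (0.83), N5-H5 at 1.17 Å (0.76).

The next thing to look for is the top of the path. In the calculation, the transition state lies at 43% of the stretch of the path in which the bonds change. As for its character, judged by how far the bond changes have come, the transition state is central.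

How high is that top? The saddle point stands for a barrier of 86.9 kcal/mol in electronic energy above the minimum at the reactant end of the path at B3LYP-D3(BJ)/def2-SVP in the gas phase. A single-point energy on the same geometry yields a barrier of 91.6 kcal/mol in electronic energy above the minimum at the reactant end of the path at ωB97M-V/def2-TZVP//B3LYP-D3(BJ)/def2-SVP in the gas phase.

How do the new bond and the bond from N5 to its hydrogen compare at the saddle point? The bond orders say that at the transition state, H5-H7 is less advanced than N5-H5.

Where does each of the three bonds pass its midpoint? For the bond at nitrogen, N5-H5 reaches half of its change at 33% of the stretch of the path in which the bonds change. For the bond at carbon, C7-H7 reaches half of its change at 41% of that stretch. For the bond between the two hydrogens, H5-H7 reaches half of its change at 48% of that stretch.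

Is there any pause between these changes? The answer of the calculation is that along the path the bonds change in one stage.

What remains is the product end, where the thing to look at is the distance of the hydrogen pair from C7 and from N5, and the bond within the pair. There, at 99% of the stretch of the path in which the bonds change the electronic energy at B3LYP-D3(BJ)/def2-SVP in the gas phase is 62.2 kcal/mol above the minimum at the reactant end of the path, with H5-H7 at 0.79 Å (bond order 0.91), C7-H7 at 2.05 Å (0.04), N5-H5 at 2.00 Å (0.02).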